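At the reactant end of the path no bond has started to change yet, and the whole step is drawn as `O=[S@@:5]1[CH2:6][CH:2]=[CH:8][CH2:7][O:4]1>>O=[S:5]=[O:4].[CH2:6]=[CH:2][CH:8]=[CH2:7]`. The step drawn here, read from left to right, is a retro-hetero-Diels-Alder loss of sulfur dioxide from a sultine to a diene.

I take a scheme like this the way I take any scheme at the bench, by walking round the starting ring atom by atom. The sultine is `O=[S@@:5]1[CH2:6][CH:2]=[CH:8][CH2:7][O:4]1`, a six-membered ring of four carbons, one sulfur and one oxygen. Start at S5. It carries an oxygen outside the ring, joined by a double bond, and it is drawn as a stereocentre. S5 is bonded to C6, a methylene carbon. C6 is bonded to C2, and C2 is joined by the ring's one carbon-carbon double bond to C8. C2 and C8 each carry one hydrogen. C8 is bonded to C7, another methylene carbon, and C7 is bonded to the ring oxygen O4, which closes the ring on S5. There are no substituents on the carbons, only hydrogens, and the outer oxygen on S5 is the one extra group in the molecule.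

The right-hand side has two molecules. One is sulfur dioxide, `O=[S:5]=[O:4]`, which holds S5, O4 and the outer oxygen. The other is the diene, `[CH2:6]=[CH:2][CH:8]=[CH2:7]`, an open chain running C6, C2, C8, C7 with a methylene group at each end.

Now the bookkeeping. Two bonds break: C6-S5 and C7-O4. They are the two links between the carbon chain and the sulfur-oxygen unit, and they differ in kind, one carbon-sulfur and the other carbon-oxygen. The remaining changes are among atoms that stay bonded to each other. C6-C2 rises to a double bond. C8-C7 rises to a double bond. O4-S5 rises to a double bond. C2-C8 drops to a single bond. No hydrogen moves, and the chain of four carbons stays in one piece. S5 is a stereocentre in the sultine and is none in sulfur dioxide.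

At the saddle point the reacting atoms form a ring of six atoms, and the shape is endo.

Counted from the minimum at the reactant end of the path, the energies are electronic, at B3LYP-D3(BJ)/def2-SVP in the gas phase; how far a bond has come is measured by the share made of its change in Wiberg bond order from end to end of the path. The barrier comes to 21.5 kcal/mol, the reaction energy to +9.9 kcal/mol. The saddle point has C6-S5 at 2.30 Å (bond order 0.40) and C7-O4 at 1.95 Å (bond order 0.42). At the saddle point the two breaking bonds have come 56% of their way on the mean; its class, 63 steps computed alike, has a median of 56%, with eight of ten from 52% to 57%: this step lies at that median. Up to a reaction energy of +7.4 kcal/mol, their median, these steps make up the less uphill half, with saddle points at a median of 54%; the other half at 56%: in this class the bonds have come less far at the saddle points of the less uphill steps; this step is of the more uphill half. Beside two other classes computed alike, from the most downhill on, each with its median reaction energy and the median of how far the bonds have come at its saddle points: a 1,3-dipolar cycloaddition of a nitrone to an alkyne, 228 steps: -43.2 kcal/mol, 31%; a hetero-Diels-Alder reaction of a heterodiene with an alkene, 153 steps: -28.7 kcal/mol, 36%; this step's class, 63 steps: +7.4 kcal/mol, 56%. Within 4 points of the median of this step's class: there lie eight of ten or more of its steps, and so much a next step of the class has to allow for; less far the less uphill that next step is.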